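At one reacting centre of this step stands a carbon bearing a hydroxyl group and three hydrogens, and at the other an aldehyde carbon attached to a stereocentre: `[CH3:9][OH:8].C[C@H](c1ccoc1)[CH:5]=[O:2]>>[CH2:9]=[O:8].C[C@H](c1ccoc1)[CH2:5][OH:2]`. The step drawn here, read from left to right, is an uncatalysed transfer of two hydrogens from an alcohol to a carbonyl group.

The alcohol is methanol, `[CH3:9][OH:8]`. Its carbon, C9, carries three hydrogens, one of them H9, and a single bond to O8, and O8 carries H8. No carbon substituent sits on C9. The carbonyl partner is the aldehyde `C[C@@H]([CH:5]=[O:2])c1ccoc1`. Here C5 is double-bonded to O2 and carries one hydrogen and one carbon neighbour. That neighbour is the stereocentre, which bears a hydrogen, a methyl group and a furan ring. The furan ring has five atoms, four carbons and one oxygen, and it is joined to the stereocentre through a ring carbon that is not bonded to the ring oxygen. Neither the methyl group nor the furan ring has a bond on the list of changes.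

Two bonds form and two break. H9 passes from carbon to carbon: the H9-C9 bond breaks and the H9-C5 bond forms. H8 passes from oxygen to oxygen: the O8-H8 bond breaks and the H8-O2 bond forms. C9-O8 rises to a double bond, and C5-O2 drops to a single bond. The products are formaldehyde, `[CH2:9]=[O:8]`, in which C9 bears two hydrogens, and the primary alcohol `C[C@@H]([CH2:5][OH:2])c1ccoc1`, in which C5 now bears the former H9 and O2 bears the former H8.

Electronic energies in the gas phase, barriers from the separated molecules; both levels on geometries from B3LYP-D3(BJ)/def2-SVP. 25.8 kcal/mol at B3LYP/def2-SVP, 20.9 kcal/mol at B3LYP-D3(BJ)/def2-SVP: this step's barrier moves by -4.9 kcal/mol between the two. Its class, 92 steps computed alike, has a median of -5.1 kcal/mol for that change, with eight of ten from -6.5 kcal/mol to -4.1 kcal/mol: this step lies inside that span. Add the class's median to a barrier at B3LYP/def2-SVP: in eight of ten or more of these steps the sum lay within 1.4 kcal/mol of the barrier at B3LYP-D3(BJ)/def2-SVP; on a next step of the class allow for as much. On this step itself 25.8 kcal/mol with the median added gives 20.7 kcal/mol, 0.2 kcal/mol from the 20.9 kcal/mol at B3LYP-D3(BJ)/def2-SVP: within that allowance; taken as it is, the barrier at B3LYP/def2-SVP misses that at B3LYP-D3(BJ)/def2-SVP by 4.9 kcal/mol; this step is itself among the 92 steps counted. B3LYP-D3(BJ)/def2-SVP puts this step's barrier too low: on the same geometries ωB97M-V/def2-TZVP gives 29.8 kcal/mol.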